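`[CH:5]#[N+:9][NH-:8].COC(=O)c1ccc([C:3]#[C:1]C)cc1`

Let us start at the board with what is drawn. In the alkyne, C3 carries a benzene ring with a methyl ester group at the opposite ring position, and C1 carries a methyl group. The other partner is a chain of three heavy atoms: C5 carries one hydrogen and is triple-bonded to N9, which bears the formal positive charge, and N8 carries one hydrogen and the formal negative charge. We write the step out in full: `[CH:5]#[N+:9][NH-:8].COC(=O)c1ccc([C:3]#[C:1]C)cc1>>COC(=O)c1ccc(-[c:3]2[cH:5][n:9][nH:8][c:1]2C)cc1`. Two bonds form, C5-C3 and N8-C1. The drawn product has a ring of five atoms in which C3 keeps the benzene ring, C1 keeps the methyl group, and C5 and N8 each keep their hydrogen. N9 is bonded to C5 and to N8 and carries no hydrogen.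

The step drawn here, read from left to right, is a 1,3-dipolar cycloaddition of a nitrile imine to an alkyne.

At the saddle point, the reacting atoms C5, C3, C1, N8 and N9 form a ring of five atoms. We have this saddle point and the minima on both sides as optimised at B3LYP-D3(BJ)/def2-SVP, and each of the other levels is a single point on those structures. How high does the saddle point stand above the separated molecules at the level of the optimisation? How far does that number shift at each other level, with the structures held as they are? And what becomes of the reaction energy?

Here the level is B3LYP-D3(BJ)/def2-SVP in the gas phase, energies are told in electronic energy and a barrier is measured from the separated molecules, save where something else is named. For the climb to the saddle point, the calculation finds an 8.2 kcal/mol barrier above the separated molecules, in electronic energy at B3LYP-D3(BJ)/def2-SVP in the gas phase. For the whole step we write down a reaction energy that comes to -107.0 kcal/mol between the separate, relaxed molecules of the two sides, in electronic energy at B3LYP-D3(BJ)/def2-SVP in the gas phase.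

Now we keep the structures and go through the other levels on the board, taking M06-2X/6-31G(d), then M06-2X/6-311+G(d,p), then ωB97M-V/def2-TZVP.

The climb at the first of these comes to a 9.2 kcal/mol barrier above the separated molecules, in electronic energy at M06-2X/6-31G(d)//B3LYP-D3(BJ)/def2-SVP in the gas phase. The step as a whole has a reaction energy that comes to -113.5 kcal/mol between the separate, relaxed molecules of the two sides, in electronic energy at M06-2X/6-31G(d)//B3LYP-D3(BJ)/def2-SVP in the gas phase. Set against B3LYP-D3(BJ)/def2-SVP, M06-2X/6-31G(d)//B3LYP-D3(BJ)/def2-SVP moves the barrier, counted from the separated molecules, by 1.0 kcal/mol: the two values count as about the same; both barriers are in electronic energy in the gas phase.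

We keep the same functional and move to the second basis set, where the climb comes to a 10.3 kcal/mol barrier above the separated molecules, in electronic energy at M06-2X/6-311+G(d,p)//B3LYP-D3(BJ)/def2-SVP in the gas phase. Across the whole step we now have a reaction energy that comes to -108.0 kcal/mol between the separate, relaxed molecules of the two sides, in electronic energy at M06-2X/6-311+G(d,p)//B3LYP-D3(BJ)/def2-SVP in the gas phase. Set against B3LYP-D3(BJ)/def2-SVP, M06-2X/6-311+G(d,p)//B3LYP-D3(BJ)/def2-SVP raises the barrier, counted from the separated molecules, by 2.1 kcal/mol; both barriers are in electronic energy in the gas phase.

Last on the board, the third single point puts the climb at a 10.7 kcal/mol barrier above the separated molecules, in electronic energy at ωB97M-V/def2-TZVP//B3LYP-D3(BJ)/def2-SVP in the gas phase. The whole step there has a reaction energy that comes to -109.2 kcal/mol between the separate, relaxed molecules of the two sides, in electronic energy at ωB97M-V/def2-TZVP//B3LYP-D3(BJ)/def2-SVP in the gas phase. Set against B3LYP-D3(BJ)/def2-SVP, ωB97M-V/def2-TZVP//B3LYP-D3(BJ)/def2-SVP raises the barrier, counted from the separated molecules, by 2.5 kcal/mol; both barriers are in electronic energy in the gas phase.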